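What bonds change in the step `O=[C:8]=[CH2:3].O=[C:4]=[CH:7]Cl>>O=[C:8]1[CH2:3][C:4](=O)[C@@H:7]1Cl`, at which atoms, and what barrier does the calculation give for it from one setting to the next?

C3-C4 forms and C8-C7 forms; these are the two new bonds between the molecules. C3-C8 drops to a single bond, and C7-C4 drops to a single bond. No bond breaks outright, and no atom leaves.

Ketene, `[CH2:3]=[C:8]=O`, supplies two of the reacting carbons. C3 is its methylene end, with two hydrogens, and C8 is its oxygen-bearing carbon, which carries two double bonds, one to C3 and one to oxygen. Chloroketene, `O=[C:4]=[CH:7]Cl`, supplies the other two. C7 bears the chlorine and one hydrogen, and C4 is the oxygen-bearing carbon, again with two double bonds, one to C7 and one to oxygen.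

The pairing of the atoms can be read off the labels. The methylene end C3 of ketene joins the oxygen-bearing carbon C4 of chloroketene, and the chlorine-bearing C7 joins the oxygen-bearing carbon C8 of ketene. Each molecule offers its whole carbon-carbon double bond, and both of its carbons end up bonded to the other molecule.

The product `O=[C:8]1[CH2:3][C:4](=O)[CH:7]1Cl` holds a four-membered ring, and its ring atoms run C8, C3, C4, C7 and back to C8. C8 and C4 are its two carbonyl carbons, each with one double bond to oxygen and two single bonds to ring carbons. C3 stands between them as a methylene group, and C7 also stands between them, with its hydrogen and chlorine. The two carbon-oxygen double bonds appear on both sides of the reaction as drawn. The reactants hold two carbon-carbon double bonds, and the product holds four carbon-carbon single bonds, all of them in the ring.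

What remains is the height of the barrier of this step.

Energies are electronic, at B3LYP-D3(BJ)/def2-SVP; the barrier is counted from the complex of the two partners; each number in a solvent rests on single points at the gas-phase geometries and is set against the gas phase; 0.5 kcal/mol or less counts as about the same.

For this step the calculation finds a barrier of 14.3 kcal/mol in the gas phase.

Acetonitrile lowers the barrier by 5.8 kcal/mol in the conductor-like model and lowers it by 6.6 kcal/mol in SMD.

Toluene lowers the barrier by 3.0 kcal/mol in the conductor-like model and lowers it by 3.4 kcal/mol in SMD.

In the conductor-like model the barrier comes out 2.8 kcal/mol lower in acetonitrile than in toluene.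

Charges are IAO charges.

The labelled atoms are the carbons C3, C8, C4 and C7 as drawn, and at them C3-C4 forms, C8-C7 forms, C3-C8 drops to a single bond and C7-C4 drops to a single bond.

Signs aside, the labelled atoms bear 0.25 e less charge at the transition state than at the reactant end of the path.

In every 100 steps computed alike whose labelled atoms bear over 0.10 e less charge, signs aside, at the transition state, acetonitrile in the conductor-like model lowers the barrier in 31, raises it in 33 and leaves it about the same in 36: this step belongs to the 31 with the lower barrier; in SMD acetonitrile lowers this step's barrier.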